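What has to change in `CS[C:5](=[S:8])[O:3][c:4]1cccc(COC(C)=O)c1>>CS[C:5]([S:8][c:4]1cccc(COC(C)=O)c1)=[O:3]` for C4-S8 to be made and C4-O3 to be broken, and what stands at these atoms on each side?

The step drawn here, read from left to right, is a 1,3 shift of an aryl group from oxygen to sulfur in O-aryl thiono compounds.

C4-S8 is the new bond on the product side, and C4-O3 is the bond that is gone. C4 is an aromatic ring carbon flanked by two ring carbons, with O3 as its outside partner in the reactant and S8 as its outside partner in the product. The reactant, `CS[C:5](=[S:8])[O:3][c:4]1cccc(COC(C)=O)c1`, is a dithiocarbonate with its aryl group on oxygen: C5 bears S8 by a double bond, O3 by a single bond, and a methylsulfanyl group. O3 bridges C5 and the ring there, while S8 is terminal, bound to C5 alone. The product, `CS[C:5](=[O:3])[S:8][c:4]1cccc(COC(C)=O)c1`, is a dithiocarbonate with its aryl group on sulfur: C5 is now a carbonyl carbon, bearing O3 by a double bond, S8 by a single bond, and the methylsulfanyl group. S8 bridges C5 and the ring here, while O3 is terminal. O3-C5 rises to a double bond, and C5-S8 drops to a single bond. The benzene ring has six carbons and carries one further substituent, an acetoxymethyl group, in which a methylene carbon is bound to the oxygen of an acetate. That group stands meta to C4. Both molecules are neutral as drawn, and they are isomers.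

The energies are electronic, in the gas phase; each reaction energy is taken between the reactant and the product, each at its lowest located minimum; one set of geometries, optimised at B3LYP-D3(BJ)/def2-SVP, serves both levels. At B3LYP-D3(BJ)/def2-SVP this step's reaction energy is -14.1 kcal/mol; at ωB97M-V/def2-TZVP it is -15.2 kcal/mol, a shift of -1.1 kcal/mol. For this class (253 counted steps), the shift has a median of -1.4 kcal/mol, eight of ten from -1.9 kcal/mol to -1.0 kcal/mol; this step, one of those counted, lies inside that span. For a further step of this class, the estimate of the reaction energy at ωB97M-V/def2-TZVP is the value at B3LYP-D3(BJ)/def2-SVP less 1.4 kcal/mol, with a margin of 0.5 kcal/mol, that span's farthest reach from its median; what the margin covers is the shift's spread among the counted steps, not the error of either level. Worked on this step, -14.1 kcal/mol less 1.4 kcal/mol makes -15.5 kcal/mol; the value computed at ωB97M-V/def2-TZVP is -15.2 kcal/mol; the two values lie 0.3 kcal/mol apart, inside the margin; the rule aside, 1.1 kcal/mol separates the value at B3LYP-D3(BJ)/def2-SVP from the value at ωB97M-V/def2-TZVP.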